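Start with what the drawing itself settles. The cyanomethyl member is `[CH2:6]=[NH+:1][CH2-:2].C/[CH:8]=[CH:7]\CC#N>>C[C@@H:8]1[CH2:6][NH:1][CH2:2][C@@H:7]1CC#N`, and the trifluoromethoxy member is `[CH2:6]=[NH+:1][CH2-:2].C/[CH:8]=[CH:7]\OC(F)(F)F>>C[C@H:8]1[CH2:6][NH:1][CH2:2][C@H:7]1OC(F)(F)F`. Both use the same dipole, `[CH2:6]=[NH+:1][CH2-:2]`, with C6 and C2 as its carbon ends and N1 between them. Both alkenes carry a methyl group on C8. The varied group sits directly on C7, an atom that gains a bond. In one member C7 bears a methylene that carries the cyano group; in the other it bears the oxygen of the trifluoromethoxy group. Two bonds must form, C6-C8 and C2-C7, and they close a ring of five atoms.

What would one expect from these structures alone? The forecaster reasoned that a strongly nucleophilic dipole would make the barrier depend mainly on how electron-poor and how well polarized the alkene was. The forecaster argued that the cyano group would drain density from C7 by induction and make that atom a good match for attack by C2, which is probably mistaken, since such a pull tends to make C8 the more electrophilic end. In the other alkene the oxygen lone pair should push density toward C8, and the forecaster mistakenly took this to leave C7 poorly matched for that attack, though such donation leaves C7 the more electrophilic of the two alkene carbons. The forecaster judged that the trifluoromethyl group would blunt that donation and leave the alkene unactivated. The forecaster concluded that the cyanomethyl member would have the lower barrier, and it guessed the size of the gap.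

Unless something else is named, barriers are counted from the separated molecules and given in electronic energy, in the gas phase, at ωB97M-V/def2-TZVP//B3LYP-D3(BJ)/def2-SVP. Each member's transition state is the exo one; the endo paths are not compared here. As to the order of the two members, the blind forecast that the cyanomethyl member would have the lower barrier holds: the barrier in electronic energy above the separated molecules at ωB97M-V/def2-TZVP//B3LYP-D3(BJ)/def2-SVP in the gas phase for the cyanomethyl member, -0.6 kcal/mol, is lower than that for the trifluoromethoxy member, 1.0 kcal/mol. The barrier in electronic energy above the separated molecules at ωB97M-V/def2-TZVP//B3LYP-D3(BJ)/def2-SVP in the gas phase of the trifluoromethoxy member lies 1.6 kcal/mol above that of the cyanomethyl member. The blind forecast of 1.5 kcal/mol for the gap by which the cyanomethyl member would lie below the other, both barriers taken in electronic energy above the separated molecules at ωB97M-V/def2-TZVP//B3LYP-D3(BJ)/def2-SVP in the gas phase, came out 0.1 kcal/mol too small, which counts as a hit.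

Two barriers leave open what the saddle points look like. The charges are IAO charges and the bond orders are of Wiberg's kind, in the IAO basis, at B3LYP-D3(BJ)/def2-SVP. The varied group stands on C7. How long is C2-C7, the new bond at that atom, in each member? C2-C7 at the transition state of the trifluoromethoxy member, 2.49 Å, is shorter than that bond at the transition state of the cyanomethyl member, 2.60 Å. And C6-C8, at the methyl-bearing end of the alkene? C6-C8 at the transition state of the cyanomethyl member, 2.40 Å, is shorter than that bond at the transition state of the trifluoromethoxy member, 2.46 Å.

Read inside one member, how do the two distances stand? C2-C7 at the transition state of the cyanomethyl member, 2.60 Å, is longer than C6-C8, 2.40 Å, while C6-C8 at the transition state of the trifluoromethoxy member, 2.46 Å, and C2-C7, 2.49 Å, are about the same. A distance is one thing and progress another, so how far has each bond come? C6-C8 and C2-C7 are about equally far along at the transition state of the cyanomethyl member, and C6-C8 and C2-C7 are about equally far along at the transition state of the trifluoromethoxy member. Where on the path do these points stand? The transition state is early in both members.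

What charge sits on the atom that carries the varied group? The charge on C7 at the transition state of the trifluoromethoxy member, -0.02 e, is more positive than that at the transition state of the cyanomethyl member, -0.19 e. At the other alkene carbon the calculation has -0.14 e on C8 at the transition state of the cyanomethyl member and -0.16 e on C8 at the transition state of the trifluoromethoxy member. On the dipole's side, the two members are about the same in the charge on C6 and the charge on C2, all at the transition state.

Where does the step end? The reaction energy in electronic energy between the separate, relaxed molecules of the two sides at ωB97M-V/def2-TZVP//B3LYP-D3(BJ)/def2-SVP in the gas phase for the cyanomethyl member, -73.9 kcal/mol, and that for the trifluoromethoxy member, -74.0 kcal/mol, are about the same. How far does the order of the barriers hang on the method? The barrier in electronic energy above the separated molecules at B3LYP-D3(BJ)/def2-SVP in the gas phase for the trifluoromethoxy member, -1.2 kcal/mol, is higher than that for the cyanomethyl member, -3.4 kcal/mol.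

Does the C2-C7 distance at the transition state go along with the barrier here?

In this pair the lower barrier in electronic energy above the separated molecules at ωB97M-V/def2-TZVP//B3LYP-D3(BJ)/def2-SVP in the gas phase goes with the longer C2-C7 distance at the transition state.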